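What can be read off the drawing before any energy is asked for? The reaction as drawn for the first member is `C/[N+:9]([CH2-:6])=[CH:1]\C.COC(=O)CC[C:8]#[CH:4]>>COC(=O)CC[C:8]1=[CH:4][CH2:6][N:9](C)[C@@H:1]1C`, and the second member has the alkyne `COCC[C:8]#[CH:4]` in its place. The azomethine ylide `C/[N+:9]([CH2-:6])=[CH:1]\C` is common to both: its C6 end is a bare methylene, its C1 end carries a methyl group, and N9 between them bears a methyl group too. Each alkyne has a hydrogen on C4 and a chain on C8. Two bonds form, C1-C8 and C6-C4, and the product holds a ring of five atoms.

What has been changed, and where does it stand? The chain on C8 starts with two methylene carbons and ends in an ester group in the (methoxycarbonyl)methyl member and in a methoxy oxygen in the methoxymethyl member. The change sits on no atom that gains a bond and on none next to one.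

Could so remote a change reach the barrier at all? The forecaster reasoned that neither group would be conjugated with the triple bond. It expected any inductive effect to be weakened by the two saturated carbons. The ester group should withdraw somewhat more than the ether oxygen, and a nucleophilic ylide should meet that alkyne slightly faster. The forecaster concluded that the two barriers would be about the same, with the ester member very slightly lower.

The setting, unless another is named: electronic energy, ωB97M-V/def2-TZVP//B3LYP-D3(BJ)/def2-SVP, the gas phase, with a barrier measured from the separated molecules. The blind forecast that the two barriers would come out about the same does not hold: the barrier in electronic energy above the separated molecules at ωB97M-V/def2-TZVP//B3LYP-D3(BJ)/def2-SVP in the gas phase for the (methoxycarbonyl)methyl member, -2.5 kcal/mol, is lower than that for the methoxymethyl member, -1.4 kcal/mol. As for the size of the gap, the blind forecast of 0.4 kcal/mol for the gap between the two barriers in electronic energy above the separated molecules at ωB97M-V/def2-TZVP//B3LYP-D3(BJ)/def2-SVP in the gas phase came out 0.7 kcal/mol too small. In the calculation, the barrier in electronic energy above the separated molecules at ωB97M-V/def2-TZVP//B3LYP-D3(BJ)/def2-SVP in the gas phase of the methoxymethyl member lies 1.1 kcal/mol above that of the (methoxycarbonyl)methyl member.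

Next come the two transition states, bond by bond. The bond orders are of Wiberg's kind, in the IAO basis, at B3LYP-D3(BJ)/def2-SVP. The chain stands on C8. The bond to ask about is C1-C8, then C6-C4. How do the two compare within each member? C6-C4 and C1-C8 are about equally far along at the transition state of the (methoxycarbonyl)methyl member, and C6-C4 and C1-C8 are about equally far along at the transition state of the methoxymethyl member. And where on the path do the saddle points stand? The transition state is early in both members. Do the shares of bond change separate the members, bond by bond and on the mean? The two members are about the same in the mean share of their change in bond order that the two forming bonds have made, the share of its change in bond order that C1-C8 has made, the share of its change in bond order that C6-C4 has made and the synchronicity, all at the transition state.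

Where does the step end, once the ring is closed? The reaction energy in electronic energy between the separate, relaxed molecules of the two sides at ωB97M-V/def2-TZVP//B3LYP-D3(BJ)/def2-SVP in the gas phase for the (methoxycarbonyl)methyl member, -91.8 kcal/mol, and that for the methoxymethyl member, -91.6 kcal/mol, are about the same. One question remains: what of the barriers at the level used for the geometries? The barrier in electronic energy above the separated molecules at B3LYP-D3(BJ)/def2-SVP in the gas phase for the (methoxycarbonyl)methyl member, -5.6 kcal/mol, is lower than that for the methoxymethyl member, -3.5 kcal/mol.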